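The two reactants are `C[C:4](=[O:7])O` and `C/[CH:9]=[CH:6]/O`. In the acid, C4 bears a methyl group and a hydroxyl group and is drawn with a double bond to O7. In the enol, C6 bears a hydroxyl group and C9 a methyl group, and the two carbons are drawn with a double bond between them. The product `C[C@@H:9]1[C@@H:6](O)[O:7][C@@:4]1(C)O` is one molecule with a ring of four atoms, made up of C4, O7, C6 and C9. Two new bonds are needed for that ring: C4-C9 forms, and O7-C6 forms. C6-C9 drops to a single bond, and C4-O7 drops to a single bond as well. The four reacting atoms themselves make up the ring of the transition state.

What would one expect from these structures alone? The forecaster reasoned that the hydroxyl group on C6 pushes electron density onto C9, so that C9 would be the nucleophilic end of the enol. It thought that C4 would be the electrophilic end of the acid, though tempered by the donation of its own hydroxyl group. The forecaster pictured positive charge building on C6 next to its hydroxyl group, while O7 should take on alkoxide character. The carbon-carbon contact was therefore expected to be the further developed of the two, and the carbon-oxygen contact was expected to remain long. For the barrier, the forecaster argued that a four-centre closure would suffer from poor orbital overlap. It reasoned further that two neutral molecules without a surrounding medium would have nothing to support the developing charge separation, so the climb should lie above that of ordinary polar additions. The methyl groups on C4 and C9 were expected to add some resistance.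

The geometry of the saddle point comes next. The calculation gives C4-C9 at 1.87 Å and O7-C6 at 2.11 Å at the transition state. For the carbon-carbon contact, the forecast of 2.12 Å for C4-C9 came out 0.25 Å too long. For the carbon-oxygen contact, the forecast of 2.32 Å for O7-C6 came out 0.21 Å too long.

How far has each bond come? A word on the measure is needed here: the bond orders are of Wiberg's kind, in the IAO basis and the charges are IAO charges, at B3LYP-D3(BJ)/def2-SVP on the data set's geometries. On the two new bonds, C4-C9 has made 57% of its change in bond order at the transition state, and O7-C6 has made 26% of its change in bond order. On which bond is further along: the blind forecast that C4-C9 would be further along than O7-C6 at the transition state holds: at the transition state, C4-C9 is further along than O7-C6. For the two other bonds of the ring the calculation gives C6-C9 with a bond order of 1.19 at the transition state and C4-O7 with a bond order of 1.22. Where does the charge sit on the four ring atoms? The calculation gives a charge of -0.24 e on C9 and a charge of 0.28 e on C6 for the enol carbons. For the acid atoms it gives a charge of 0.50 e on C4 and a charge of -0.67 e on O7. As to the place of this structure between the two sides, the saddle point is central.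

Only now does the question of height arise. The convention for the energies is this: unless something else is named, an energy here is an electronic energy at B3LYP-D3/TZVP in the gas phase, and a barrier is counted from the separate reactants, each as the data set optimised it on its own. The energies are the RGD1 data set's own, at B3LYP-D3/TZVP; the set assigned the saddle point to this reaction with a trained classifier and reports no path followed from it at a DFT level; bond orders and charges are ours, at B3LYP-D3(BJ)/def2-SVP on the data set's geometries. For the forward direction the calculation gives a barrier of 43.5 kcal/mol in electronic energy at B3LYP-D3/TZVP in the gas phase (above the separate reactants, each as the data set optimised it on its own). Against that value, the blind forecast of 37.0 kcal/mol for the barrier in electronic energy at B3LYP-D3/TZVP in the gas phase (above the separate reactants, each as the data set optimised it on its own) came out 6.5 kcal/mol too low. The comparison of the two sides comes out as a reaction energy of 2.3 kcal/mol in electronic energy at B3LYP-D3/TZVP in the gas phase (between the molecules of the two sides, each as the data set optimised it on its own). For the opening of the ring, the back reaction, the calculation gives a reverse barrier of 41.2 kcal/mol in electronic energy at B3LYP-D3/TZVP in the gas phase (above the product as the data set optimised it on its own).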